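Study notes, structures first: `C/[N+:4]([O-:6])=[CH:9]/c1cccc(C#N)c1.C[C:1]#[CH:3]>>C[N:4]1[O:6][C:1](C)=[CH:3][C@H:9]1c1cccc(C#N)c1`. C9 carries a hydrogen and an aryl ring with a cyano group meta to the attachment point. N4 carries a methyl group and O6. On the other partner, C1 bears a methyl group and C3 a hydrogen. As drawn, from left to right, this step is a 1,3-dipolar cycloaddition of a nitrone to an alkyne.

Two bonds form, C9-C3 and O6-C1. The product ring holds five atoms: N4, O6, C1, C3, C9. C9-N4 drops to a single bond. C3-C1, a triple bond on the left, is the ring double bond on the right.

How high should this be, judging by the structures alone? The forecaster reasoned that the cyano group would lower the orbitals of the dipole a little and the methyl group would raise those of the alkyne a little. It concluded that the pairing would be reasonably matched without strong activation. It argued that an alkyne should be a poorer partner than an alkene, since opening one pi bond and bending the sp carbons would cost distortion. It expected a barrier above that of a comparable alkene reaction. The forecaster reasoned that the product would lose the delocalization of the nitrone and the aryl conjugation at C9 but keep a ring double bond. It judged that trading two pi bonds for two sigma bonds would make the step strongly downhill in bare electronic energy.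

Time for energies: the level is ωB97M-V/def2-TZVP//B3LYP-D3(BJ)/def2-SVP in the gas phase, the energies are given in electronic energy and a barrier is counted from the separated molecules, unless something else is named. The calculation gives a 15.5 kcal/mol barrier at ωB97M-V/def2-TZVP//B3LYP-D3(BJ)/def2-SVP in the gas phase, in electronic energy, above the separated molecules. The blind forecast of 17.0 kcal/mol for the barrier in electronic energy above the separated molecules at ωB97M-V/def2-TZVP//B3LYP-D3(BJ)/def2-SVP in the gas phase was 1.5 kcal/mol too high, which counts as a hit.

Now the kinds of energy, one at a time. Zero-point energy is the vibrational energy that a molecule keeps even in its lowest state. Including that term yields a 16.4 kcal/mol barrier at ωB97M-V/def2-TZVP//B3LYP-D3(BJ)/def2-SVP in the gas phase, in electronic energy with zero-point energy, above the separated molecules. Enthalpy brings a 15.9 kcal/mol barrier at ωB97M-V/def2-TZVP//B3LYP-D3(BJ)/def2-SVP in the gas phase, in enthalpy, above the separated molecules. Free energy comes next, with a 27.9 kcal/mol barrier at ωB97M-V/def2-TZVP//B3LYP-D3(BJ)/def2-SVP in the gas phase, in free energy (harmonic, 1 atm), above the separated molecules. The barrier, counted from the separated molecules, rises by 12.4 kcal/mol when free energy (harmonic, 1 atm) takes the place of electronic energy at B3LYP-D3(BJ)/def2-SVP in the gas phase. The low-mode treatment brings a 28.4 kcal/mol barrier at ωB97M-V/def2-TZVP//B3LYP-D3(BJ)/def2-SVP in the gas phase, in free energy (low modes after Grimme, 1 atm), above the separated molecules. Changing the standard state leaves a 26.0 kcal/mol barrier at ωB97M-V/def2-TZVP//B3LYP-D3(BJ)/def2-SVP in the gas phase, in free energy (harmonic, 1 M), above the separated molecules. With both changes in place the figure is a 26.5 kcal/mol barrier at ωB97M-V/def2-TZVP//B3LYP-D3(BJ)/def2-SVP in the gas phase, in free energy (low modes after Grimme, 1 M), above the separated molecules.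

Every count up to here began at the separated molecules. The other starting point is the complex, and from there the calculation has a 21.2 kcal/mol barrier at ωB97M-V/def2-TZVP//B3LYP-D3(BJ)/def2-SVP in the gas phase, in electronic energy, above the complex of the two partners. Free energy from that zero comes to a 23.5 kcal/mol barrier at ωB97M-V/def2-TZVP//B3LYP-D3(BJ)/def2-SVP in the gas phase, in free energy (harmonic, 1 atm), above the complex of the two partners. Counted from the complex of the two partners the barrier in electronic energy at B3LYP-D3(BJ)/def2-SVP in the gas phase is 7.7 kcal/mol higher than counted from the separated molecules. One caution: in a basis of this size each partner borrows the other's basis functions once the two are close, which lowers the complex and the transition state by a few kcal/mol against the separated molecules (basis-set superposition).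

Now to where the step leads. The path ends on a -42.4 kcal/mol reaction energy at ωB97M-V/def2-TZVP//B3LYP-D3(BJ)/def2-SVP in the gas phase, in electronic energy, between the minima at the two ends of the path. The geometry calculation has a -36.8 kcal/mol reaction energy at B3LYP-D3(BJ)/def2-SVP in the gas phase, in electronic energy, between the minima at the two ends of the path. The two sides show a -47.8 kcal/mol reaction energy at ωB97M-V/def2-TZVP//B3LYP-D3(BJ)/def2-SVP in the gas phase, in electronic energy, between the separate, relaxed molecules of the two sides. The blind forecast of -38.0 kcal/mol for the reaction energy in electronic energy between the separate, relaxed molecules of the two sides at ωB97M-V/def2-TZVP//B3LYP-D3(BJ)/def2-SVP in the gas phase was 9.8 kcal/mol too high.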